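A: On seeing `O[C@@H:8]([C:5]#[N:6])[CH2:4][CH3:2]`, the forecaster thought of a fragmentation through a ring of six reacting atoms. The products are `[CH2:2]=[CH2:4]` and `O[CH:8]=[C:5]=[NH:6]`.

B: Read me the bond changes off the drawing.

A: H2 sits on the terminal carbon C2 of the ethyl group. C2-H2 breaks and N6-H2 forms, which puts the hydrogen on the nitrogen of the cyano group. C4-C8 breaks, which frees the two-carbon fragment. C2-C4 rises to a double bond. C8, which bears the hydroxyl group, stays joined to C5.

B: What did the forecaster make of the nitrogen as the place where the hydrogen lands?

A: The forecaster judged that the nitrile nitrogen would take up a hydrogen poorly. It reasoned that the triple bond would have to bend away from linearity, so it expected the barrier to stand toward the top of what such fragmentations cost. The forecaster thought the hydroxyl group on C8 would help by lone-pair donation into the growing unsaturation next to it, and it expected that help to trim only a small amount.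

B: And the position of the transition state?

A: The forecaster argued that a carbon-carbon single bond and part of a triple bond would be exchanged for a weaker cumulated system and a bond from nitrogen to hydrogen. It concluded that the reaction should be strongly uphill and that the transition state should therefore be late. The forecaster pictured C4-C8 as stretched beyond a normal single bond, and it expected the hydrogen to be past the midpoint of its transfer to N6.

B: Then the geometry. Where does the molecule start?

A: The calculation gives a C2-H2 distance of 1.10 Å at the reactant end of the path and a C4-C8 distance of 1.54 Å.

B: And at the saddle point?

A: There the calculation finds N6-H2 at 1.20 Å and C2-H2 at 1.51 Å and C4-C8 at 2.32 Å at the transition state. For reference, the calculation gives an N6-H2 distance of 1.03 Å at the product end of the path.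

B: Distances are one measure. How far have the bonds changed by bond order?

A: A convention comes with that: the bond orders are of Wiberg's kind, in the IAO basis and the charges are IAO charges, at B3LYP-D3(BJ)/def2-SVP. By that measure, on average the three forming and breaking bonds stand at 67% of their change in bond order at the transition state. For the two breaking bonds, the bond order of C2-H2 at the transition state, 0.32, and that of C4-C8, 0.31, are about the same. The new bond to nitrogen shows an N6-H2 bond order of 0.56 at the transition state.

B: What of the bonds that only change order?

A: The calculation gives a C2-C4 bond order of 1.55, a C8-C5 bond order of 1.46 and a C5-N6 bond order of 2.29.

B: Does the path show any pause between the hydrogen transfer and the carbon-carbon cleavage?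

A: According to the calculation, the path runs in one stage.

B: Does charge build up on the hydrogen in flight?

A: The calculation gives H2 with a charge of 0.14 e at the reactant end of the path and then H2 with a charge of 0.21 e at the transition state. The nitrogen is found as N6 with a charge of -0.30 e.

B: Now the energies. How are they counted?

A: As a convention, energies are given in electronic energy at ωB97M-V/def2-TZVP//B3LYP-D3(BJ)/def2-SVP in the gas phase, unless something else is named, and a barrier is counted from the minimum at the reactant end of the path. The calculation gives a reaction energy of 55.6 kcal/mol in electronic energy between the minima at the two ends of the path at ωB97M-V/def2-TZVP//B3LYP-D3(BJ)/def2-SVP in the gas phase.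

B: And the height of the climb?

A: The calculation was repeated with three functionals: on this one geometry the barrier in electronic energy above the minimum at the reactant end of the path in the gas phase comes to 65.0 kcal/mol at B3LYP-D3(BJ)/def2-SVP, 72.5 kcal/mol at M06-2X/def2-TZVP and 73.8 kcal/mol at ωB97M-V/def2-TZVP.

B: Take the guesses one at a time, the position to begin with.

A: On that point, the blind forecast that the transition state would be late holds: the transition state is late.

B: The breaking carbon-carbon bond?

A: For that distance, the blind forecast of 2.15 Å for C4-C8 at the transition state came out 0.17 Å too short.

B: The new bond to nitrogen?

A: There, the forecast of 1.35 Å for N6-H2 came out 0.15 Å too long, which counts as a hit.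

B: And the barrier?

A: On the energy, the blind forecast of 58.0 kcal/mol for the barrier in electronic energy above the minimum at the reactant end of the path at ωB97M-V/def2-TZVP//B3LYP-D3(BJ)/def2-SVP in the gas phase came out 15.8 kcal/mol too low.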